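The bonds that have to be made and broken in `CC(C)[C:3]([C:2]1=[C:9]([CH3:7])CCCC1)=[O:4]>>CC(C)/[C:3](=[C:2]1\CCCC[C:9]1=[CH2:7])[OH:4]` are H7-O4, which forms, and H7-C7, which breaks. The hydrogen H7 starts on the methyl carbon C7, and C7 is attached to the ring carbon C9. C9 is doubly bonded to C2, C2 carries the carbonyl carbon C3, and C3 is doubly bonded to O4. The atoms C7, C9, C2, C3 and O4 thus form a chain of five atoms, and H7 passes from one end of this chain to the other. The drawn bonds along the chain change with it: C7-C9 rises to a double bond, C9-C2 drops to a single bond, C2-C3 rises to a double bond and C3-O4 drops to a single bond. The isopropyl group stays on C3, and the four methylene groups of the six-membered ring take no part in the bond changes as drawn.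

The step drawn here, read from left to right, is a [1,5] sigmatropic shift of hydrogen from a methyl group, cis to the carbonyl group, to the oxygen of an enone or enal, giving a dienol.

The saddle point and the minima on both sides were optimised at B3LYP-D3(BJ)/def2-SVP in the gas phase, and every other level here is a single point on those geometries. How high is the barrier to this transfer of H7? How far does that number differ from level to level? What reaction energy belongs to each level?

Unless the sentence names something else, read every energy as electronic energy at B3LYP-D3(BJ)/def2-SVP in the gas phase and every barrier as measured from the reactant at its lowest located minimum.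

The shifts come first, beginning with the level that differs from the geometry's own level in its basis set alone. From B3LYP-D3(BJ)/def2-SVP to B3LYP-D3(BJ)/6-31G(d)//B3LYP-D3(BJ)/def2-SVP the barrier, counted from the reactant at its lowest located minimum, rises by 3.9 kcal/mol; both barriers are in electronic energy in the gas phase. The next level keeps the basis set of the geometry's own level and has another functional. From B3LYP-D3(BJ)/def2-SVP to PBE0-D3(BJ)/def2-SVP//B3LYP-D3(BJ)/def2-SVP the barrier, counted from the reactant at its lowest located minimum, falls by 1.4 kcal/mol; both barriers are in electronic energy in the gas phase. The remaining two levels differ from the geometry's own level in functional and basis set alike. From B3LYP-D3(BJ)/def2-SVP to ωB97M-V/def2-TZVP//B3LYP-D3(BJ)/def2-SVP the barrier, counted from the reactant at its lowest located minimum, rises by 3.8 kcal/mol; both barriers are in electronic energy in the gas phase. From B3LYP-D3(BJ)/def2-SVP to ωB97X-D/6-311+G(d,p)//B3LYP-D3(BJ)/def2-SVP the barrier, counted from the reactant at its lowest located minimum, rises by 4.2 kcal/mol; both barriers are in electronic energy in the gas phase.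

With the shifts in hand, the barriers themselves can be set out level by level. For the passage of H7 from C7 to O4, the barrier in electronic energy above the reactant at its lowest located minimum in the gas phase, always with the saddle point and the minima on both sides as optimised at B3LYP-D3(BJ)/def2-SVP, comes to 29.8 kcal/mol at B3LYP-D3(BJ)/def2-SVP, 33.7 kcal/mol at B3LYP-D3(BJ)/6-31G(d), 28.4 kcal/mol at PBE0-D3(BJ)/def2-SVP, 33.6 kcal/mol at ωB97M-V/def2-TZVP and 34.0 kcal/mol at ωB97X-D/6-311+G(d,p).

The two ends of the step remain: the reactant with its carbonyl group, and the dienol with its hydroxyl group on C3 and its methylene end at C7. Between these two structures the calculation finds a reaction energy of 11.4 kcal/mol at B3LYP-D3(BJ)/def2-SVP in the gas phase, in electronic energy, between the reactant and the product, each at its lowest located minimum. The level that differs in its basis set gives a reaction energy of 15.6 kcal/mol at B3LYP-D3(BJ)/6-31G(d)//B3LYP-D3(BJ)/def2-SVP in the gas phase, in electronic energy, between the reactant and the product, each at its lowest located minimum. The level that differs in its functional gives a reaction energy of 11.0 kcal/mol at PBE0-D3(BJ)/def2-SVP//B3LYP-D3(BJ)/def2-SVP in the gas phase, in electronic energy, between the reactant and the product, each at its lowest located minimum. The remaining two levels give a reaction energy of 11.1 kcal/mol at ωB97M-V/def2-TZVP//B3LYP-D3(BJ)/def2-SVP in the gas phase, in electronic energy, between the reactant and the product, each at its lowest located minimum and a reaction energy of 12.2 kcal/mol at ωB97X-D/6-311+G(d,p)//B3LYP-D3(BJ)/def2-SVP in the gas phase, in electronic energy, between the reactant and the product, each at its lowest located minimum.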